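In the reaction `C=[C:6](N)[N:9](N)[C:8](=O)[O:2]C>>C=[C:6](N)[O:2]C.N[N:9]=[C:8]=O`, the reactant carries a methylene group and an amino group on C6, a second amino group on N9, a carbonyl oxygen on C8 and a methyl group on O2. A class here gathers steps in which the same bonds change; in this step a carbon-oxygen bond forms, a carbon-nitrogen bond breaks, a carbon-oxygen bond breaks and a carbon-nitrogen single bond becomes a double bond; its fellow members are steps that start from one molecule, from two public data sets, recomputed here. In the steps of one class the same bonds change and the same ones share an atom; the members have at most 10 non-hydrogen atoms. The reactant is a carbamate ester: its carbonyl carbon C8 is bonded to the nitrogen N9 and to the methoxy oxygen O2. N9 has three neighbours, namely C6, C8 and the nitrogen of its amino group, and the link from N9 to C6 joins the carbamate to an alkene carbon. The four reacting atoms lie along the chain C6, N9, C8, O2, and its two ends, C6 and O2, share no bond in the reactant. The C6-O2 bond forms. The N9-C6 bond and the C8-O2 bond break. The N9-C8 bond rises to a double bond. At the saddle point these atoms form a ring of four atoms. One molecule gives two: in `C=[C:6](N)[O:2]C` C6 bears O2 as a new neighbour, and in `N[N:9]=[C:8]=O` N9 carries a double bond to C8, which now has double bonds to both its neighbours. In this class one molecule passes through the saddle point; level, geometries and harmonic frequencies: B3LYP-D3(BJ)/def2-SVP, gas phase; both barriers count from the minimum at the reactant end of the path. The zero-point energy is the vibrational energy left at absolute zero; the saddle point's share less the starting point's is added to the electronic barrier. A correction of -3.2 kcal/mol leads from this step's barrier of 75.6 kcal/mol in electronic energy to 72.4 kcal/mol with zero-point energy. 134 of this class's steps give a median correction of -3.2 kcal/mol; their middle four fifths span -4.0 kcal/mol to -2.3 kcal/mol; the step told here lies inside that range. Taking 3.2 kcal/mol off the electronic barrier of each of these steps gave the one with zero-point energy to within 0.9 kcal/mol in at least four cases in five: the margin to keep. 75.6 kcal/mol less 3.2 kcal/mol leaves 72.4 kcal/mol; computed: 72.4 kcal/mol; the gap, 0.0 kcal/mol, lies inside the margin.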